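Look at the reaction, `c1cncc([C:2](COC/[CH:5]=[CH:3]/[CH:6]=[CH2:7])=[CH2:9])c1>>c1cncc([C@@:2]23COC[C@H:5]2[CH:3]=[CH:6][CH2:7][CH2:9]3)c1`, and begin with the bonds that have to be made and broken: C7-C9 forms, C5-C2 forms, and no bond breaks outright. What happens to the others? C6-C3 rises to a double bond, C7-C6 drops to a single bond, C3-C5 drops to a single bond, and C9-C2 drops to a single bond.

So what are you looking at? Read the reactant, `[CH2:7]=[CH:6]/[CH:3]=[CH:5]/COC[C:2](=[CH2:9])c1cccnc1`, from the pyridine ring outward. The ring carbon that bears C2 is separated from the nitrogen by one carbon. C2 carries three groups: that ring, the methylene end C9 through a double bond, and a methylene group leading to the ether oxygen. Beyond the oxygen, a second methylene group leads to C5, and the chain runs on through C3 and C6 to the methylene end C7. There you have a diene, C5 to C7, and an alkene, C2 and C9, joined in one molecule by a tether of three atoms. This is an intramolecular Diels-Alder step.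

Which ends meet? C7 is the untethered end of the diene and C9 is the untethered end of the alkene, and these two join. C5 and C2 carry the tether, and they join as well. Now count the ring atoms in the product, `[CH:6]1=[CH:3][C@@H:5]2COC[C@@:2]2(c2cccnc2)[CH2:9][CH2:7]1`: C2, C5, C3, C6, C7 and C9 make a six-membered carbocycle. C5-C2 also closes a five-membered ring with the tether, and that ring holds the oxygen. C2 is now a quaternary carbon, bonded to C5, C9, the tether and the pyridine ring. The saddle point of this step has the trans shape.

How high is the barrier to all this?

Energies are electronic, at B3LYP-D3(BJ)/def2-SVP; the barrier is counted from the minimum at the reactant end of the path; each number in a solvent rests on single points at the gas-phase geometries and is set against the gas phase; 0.5 kcal/mol or less counts as about the same. For the closure of both rings, the calculation gives a barrier of 16.1 kcal/mol in the gas phase. In acetonitrile the conductor-like model raises the barrier by 0.5 kcal/mol and SMD raises it by 0.3 kcal/mol: both count as about the same as in the gas phase. In toluene the conductor-like model raises the barrier by 0.2 kcal/mol and SMD lowers it by 0.2 kcal/mol: both count as about the same as in the gas phase. In the conductor-like model the barrier comes out about the same in acetonitrile and in toluene: 0.3 kcal/mol apart. Charges are IAO charges. The labelled atoms are the diene carbons C5, C3, C6 and C7 and the alkene carbons C2 and C9: at them C7-C9 forms, C5-C2 forms, C6-C3 rises to a double bond, C7-C6 drops to a single bond, C3-C5 drops to a single bond, and C9-C2 drops to a single bond. The labelled atoms bear about as much charge, whatever its sign, at the transition state as at the reactant end of the path. In every 100 steps computed alike whose labelled atoms bear about as much charge, signs aside, at the transition state, acetonitrile in the conductor-like model lowers the barrier in 48, raises it in 17 and leaves it about the same in 35: this step belongs to the 35 with about the same barrier; in SMD acetonitrile leaves this step's barrier about the same.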